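In `[Cl:8][C:1][Cl:9]` the carbene carbon C1 carries two chlorine atoms, Cl8 and Cl9, and no other substituent. In `Fc1c(F)c(F)c([C:7]#[C:4]c2ccccc2)c(F)c1F` each of the two alkyne carbons carries one aryl ring: C7 is attached to a benzene ring with five fluorine atoms, so both ring positions next to the point of attachment hold fluorine, and C4 is attached to an unsubstituted phenyl ring. The reaction as drawn is `[Cl:8][C:1][Cl:9].Fc1c(F)c(F)c([C:7]#[C:4]c2ccccc2)c(F)c1F>>Fc1c(F)c(F)c([C:7]2=[C:4](c3ccccc3)[C@:1]2([Cl:8])[Cl:9])c(F)c1F`. The step drawn here, read from left to right, is an addition of a singlet carbene to an alkyne (a cyclopropene forms).

As drawn, C1 has just two bonds in the carbene, both to chlorine. Each alkyne carbon has the triple bond and one aryl ring as its only connections, and neither bears hydrogen. No atom in either molecule carries a formal charge. The alkyne is unsymmetrical: its ends, C7 and C4, differ in the ring each holds, whereas the two substituents on the carbene are identical. Two bonds form in this step, C1-C7 and C1-C4, and each joins the one carbene carbon to one end of the alkyne. The bonds from C1 to Cl8 and Cl9 are drawn as single bonds on both sides of the arrow. No bond of either aryl ring changes in the drawing, and no atom leaves. C7-C4, a triple bond in the alkyne, is drawn as a double bond in the product. New in the product is a three-membered ring of C1, C4 and C7, in which C1 bears Cl8 and Cl9 beside its two ring bonds, C7 bears the fluorinated ring and C4 bears the phenyl ring.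

Both barriers are electronic energies in the gas phase, counted from the complex of the two partners, on geometries from B3LYP-D3(BJ)/def2-SVP. Counted from the separated molecules this step's barrier at B3LYP-D3(BJ)/def2-SVP is negative, -5.3 kcal/mol: the two first bind to a complex 7.2 kcal/mol below them, and the saddle point still lies below where they started; so the barriers here count from that complex. Keep basis-set superposition in mind: with a double-zeta basis, partners that sit close use each other's basis functions, so the complex and the saddle point both come out a few kcal/mol too low relative to the separated molecules. +0.4 kcal/mol: by so much this step's barrier moves from B3LYP-D3(BJ)/def2-SVP, 1.9 kcal/mol, to B3LYP-D3(BJ)/def2-TZVP, 2.3 kcal/mol. That move has a median of +0.6 kcal/mol in its class (111 steps computed alike) and runs from 0.0 kcal/mol to +1.1 kcal/mol in eight of ten: this step lies inside that span. In eight of ten or more of these steps the class's median, added to the barrier at B3LYP-D3(BJ)/def2-SVP, gave the barrier at B3LYP-D3(BJ)/def2-TZVP to within 0.6 kcal/mol: on a next step of the class computed alike allow for that much. For this step too the sum came within the allowance: 2.5 kcal/mol, 0.2 kcal/mol from its barrier at B3LYP-D3(BJ)/def2-TZVP; with nothing added the two barriers lie 0.4 kcal/mol apart; this step is itself among the 111 steps counted.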